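How high is the barrier when these two molecules join into one ring, and how far does that number depend on their surroundings?

Let us begin with the groups on the reacting atoms, as drawn in `C[C:2]#[N+:6][N-:9]c1ccccc1.C[C:5]#[C:4]C=O>>C[c:2]1[n:6][n:9](-c2ccccc2)[c:5](C)[c:4]1C=O`. In the left-hand molecule, the reacting atoms form a chain of three. C2 bears a methyl group and is triply bonded to N6, N6 carries a formal plus charge and has no substituent of its own, and N9 carries a formal minus charge and bears a phenyl group. In the right-hand molecule, C4 and C5 are the two carbons of a triple bond. C5 bears a methyl group, and C4 bears a formyl group, so the carbonyl group stands directly next to the triple bond.

Now read the product from the same atoms. Its ring has five atoms, which run C2, N6, N9, C5, C4 and back to C2. Each group stays where it was: a methyl group on C2, the phenyl group on N9, the other methyl group on C5 and the formyl group on C4. Two new bonds close this ring. C2-C4 forms, joining the methyl-bearing end of the chain to the formyl-bearing carbon. N9-C5 forms, joining the phenyl-bearing nitrogen to the methyl-bearing carbon. Every atom of both molecules is found in the product, and no hydrogen moves. The formal charges on N6 and N9 are gone from the product as drawn. The carbonyl group stands outside the list of bonds that change. What remains to ask is what it costs to bring these ends into bonding contact.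

Energies are electronic, at B3LYP-D3(BJ)/def2-SVP; the barrier is counted from the complex of the two partners; each number in a solvent rests on single points at the gas-phase geometries and is set against the gas phase; 0.5 kcal/mol or less counts as about the same. For this ring closure, the calculation finds a barrier of 11.2 kcal/mol in the gas phase. In acetonitrile the conductor-like model raises the barrier by 0.1 kcal/mol and SMD raises it by 0.3 kcal/mol: both count as about the same as in the gas phase. In toluene the conductor-like model raises the barrier by 0.1 kcal/mol and SMD raises it by 0.2 kcal/mol: both count as about the same as in the gas phase. Acetonitrile and toluene leave the barrier about where the other does, 0.0 kcal/mol apart, both in the conductor-like model. By charge is meant the IAO charge. The labelled atoms are C2, N6 and N9 of the three-atom chain and C4 and C5 of the carbon triple bond; at them C2-C4 and N9-C5 form, and C2-N6 and C4-C5 go from triple bonds as drawn to bonds of the product ring. At the transition state the labelled atoms bear 0.11 e less charge, signs aside, than at the reactant end of the path. Of every 100 steps computed alike whose labelled atoms bear over 0.10 e less charge, signs aside, at the transition state, acetonitrile in the conductor-like model lowers the barrier in 30, leaves it about the same in 35 and raises it in 35: this step is one of the 35 with about the same barrier; in SMD acetonitrile leaves this step's barrier about the same.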